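The forecaster had only the drawn structures, the list of bonds that change, and the method that was going to be used. It had no energy, no geometry and no bond order to lean on. The reaction as drawn is `Clc1cccc([N:3]=[N+:5]=[N-:1])c1.NC(=O)[CH:2]=[CH2:9]>>NC(=O)[C@@H:2]1[N:1]=[N:5][N:3](c2cccc(Cl)c2)[CH2:9]1`. To fix the names, partner A is `[N-:1]=[N+:5]=[N:3]c1cccc(Cl)c1`, which bears N1, N3 and N5, and partner B is `[CH2:9]=[CH:2]C(N)=O`, which bears C2 and C9. Two bonds form, N3-C9 and N1-C2, and with them a five-membered ring closes. N3 carries the chlorophenyl ring, N1 is the free end of the azide, C9 is the methylene end of the alkene and C2 carries the amide group.

The forecaster mistook N1 for the nucleophilic end of the azide, which is in fact the substituted nitrogen N3, and reasoned that the amide group makes C9 the electrophilic carbon of the alkene. On that mistaken view of the azide, the drawn pairing of atoms would be the electronically poorer of the two possible ones. It expected N3-C9 to be the tighter contact at the saddle point and N1-C2 to be the longer one. For the barrier, the forecaster assumed a moderate value of the kind it associated with azides and acrylic alkenes at a method like this one. The chloro substituent was expected to push the barrier up, and the amide was expected to pull it part of the way back. On the position of the saddle point, the forecaster thought that the energy released in making two single bonds should place it before the midpoint. From the partial bond lengths it had in mind, the forecaster concluded that the transition state should be called central.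

Now to the optimised saddle point, where the reacting atoms form a ring of five atoms and the amide carbonyl group is s-cis to the reacting double bond of the alkene. The contact at the methylene end comes out with N3-C9 measuring 2.09 Å at the transition state. For this distance, the forecast of 2.12 Å for N3-C9 came out 0.03 Å too long, which counts as a hit. The other new contact, at the carbon that bears the amide, has N1-C2 measuring 2.21 Å. The forecast of 2.38 Å for N1-C2 came out 0.17 Å too long. At the far end of the path the ring shows N3-C9 measuring 1.46 Å at the product end of the path and N1-C2 measuring 1.48 Å.

How far have the two new bonds come by the time the saddle point is reached? A word on terms: by bond order is meant the Wiberg bond order in the IAO basis, by charge the IAO charge, at B3LYP-D3(BJ)/def2-SVP. In the calculation, N3-C9 stands at 36% of its change in bond order at the transition state, and N1-C2 stands at 33% of its change in bond order. Across the pair, the two forming bonds have made 35% of their change in bond order on average. As to where that places the saddle point on the way from reactants to product, the blind forecast that the transition state would be central does not hold: the saddle point is early.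

That leaves the height of the climb. The convention is this: barriers are counted from the separated molecules; unless something else is named they are given in electronic energy, in the gas phase, at ωB97M-V/def2-TZVP//B3LYP-D3(BJ)/def2-SVP. The cost can be split between the two molecules, and the 19.9 kcal/mol of electronic energy to distort partner A, the 5.6 kcal/mol of electronic energy to distort partner B and the electronic interaction energy of -15.4 kcal/mol between them add up to the barrier of 10.1 kcal/mol in electronic energy above the separated molecules at B3LYP-D3(BJ)/def2-SVP in the gas phase. The product side lies at a -33.2 kcal/mol reaction energy in electronic energy between the separate, relaxed molecules of the two sides at ωB97M-V/def2-TZVP//B3LYP-D3(BJ)/def2-SVP in the gas phase. With the reference method the computed structure corresponds to a barrier of 16.1 kcal/mol in electronic energy above the separated molecules at ωB97M-V/def2-TZVP//B3LYP-D3(BJ)/def2-SVP in the gas phase. Against that figure, the blind forecast of 19.5 kcal/mol for the barrier in electronic energy above the separated molecules at ωB97M-V/def2-TZVP//B3LYP-D3(BJ)/def2-SVP in the gas phase came out 3.4 kcal/mol too high.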